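Start with what sits where on the two partners. `CC(C)(C)[C:9]#[N+:3][CH2-:7]` has a tert-butyl group on C9, N3 in the middle with a formal positive charge, and at the other end C7, a methylene carbon with a formal negative charge. `C1CC1[C:2]#[CH:6]` is a terminal alkyne: C2 bears a cyclopropyl group and C6 bears a hydrogen. Any product here is a five-membered ring with one nitrogen in it.

Two line-ups are open, and they differ in which alkyne carbon meets which end. In `CC(C)(C)[C:9]#[N+:3][CH2-:7].C1CC1[C:2]#[CH:6]>>CC(C)(C)[C:9]1=[N:3][CH2:7][C:2](C2CC2)=[CH:6]1`, C9-C6 forms and C7-C2 forms. That is the substituted carbon at unsubstituted carbon path, and its product is `CC(C)(C)C1=NCC(C2CC2)=C1`, with the hydrogen-bearing ring carbon between the tert-butyl carbon and the cyclopropyl carbon. In `CC(C)(C)[C:9]#[N+:3][CH2-:7].C1CC1[C:2]#[CH:6]>>CC(C)(C)[C:9]1=[N:3][CH2:7][CH:6]=[C:2]1C1CC1`, C9-C2 forms and C7-C6 forms. That is the substituted carbon at substituted carbon path, and its product is `CC(C)(C)[C:9]1=[N:3][CH2:7][CH:6]=[C:2]1C1CC1`, with the tert-butyl group and the cyclopropyl group on neighbouring ring carbons. C2-C6 and C9-N3 each drop to a double bond on both paths.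

From the structures alone, the forecaster reasoned that C7 would be the nucleophilic end and C9 the electrophilic end, a premise that is probably mistaken, since in a nitrile ylide like this one the nucleophilic end is usually the nitrile carbon, C9. On that premise it reasoned that the bond from C7 to the better accepting alkyne carbon would be the decisive contact. The forecaster expected that the cyclopropyl group on C2 would push the accepting orbital toward C6 and would leave C6 open. By that line of thought C7 should go to C6, and C9 should pair with C2. That pairing would put the tert-butyl group beside the cyclopropyl group, but the forecaster judged that the electronic bias would outweigh this. The forecaster expected that the substituted carbon at substituted carbon path would have the lower barrier.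

Energies are given in electronic energy at ωB97M-V/def2-TZVP//B3LYP-D3(BJ)/def2-SVP in the gas phase and a barrier is counted from the separated molecules, unless something else is named. Now the two barriers. The blind forecast that the substituted carbon at substituted carbon path would have the lower barrier does not hold: the barrier in electronic energy above the separated molecules at ωB97M-V/def2-TZVP//B3LYP-D3(BJ)/def2-SVP in the gas phase on the substituted carbon at unsubstituted carbon path, 9.0 kcal/mol, and that on the substituted carbon at substituted carbon path, 8.2 kcal/mol, are about the same. Setting one path against the other, the barrier in electronic energy above the separated molecules at ωB97M-V/def2-TZVP//B3LYP-D3(BJ)/def2-SVP in the gas phase of the substituted carbon at substituted carbon path and that of the substituted carbon at unsubstituted carbon path lie 0.8 kcal/mol apart, which counts as about the same. The substituted carbon at substituted carbon path and the substituted carbon at unsubstituted carbon path lie too close to name a winner.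

What do the two saddle points look like? The charges are IAO charges and the bond orders are of Wiberg's kind, in the IAO basis, at B3LYP-D3(BJ)/def2-SVP. For the place of the saddle point on each path, the transition state is early in both paths. Next come the two new bonds of each path. At the transition state of the substituted carbon at unsubstituted carbon path, C9-C6 and C7-C2 are about equally far along. Turning to the other line-up, C7-C6 and C9-C2 are about equally far along at the transition state of the substituted carbon at substituted carbon path. In one number per path, the synchronicity at the transition state of the substituted carbon at unsubstituted carbon path, 1.00, is larger than that at the transition state of the substituted carbon at substituted carbon path, 0.92. On two other measures, the two paths are about the same in the mean share of their change in bond order that the two forming bonds have made and the charge on C9, all at the transition state.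

The alkyne carbons deserve a look too. On the path that joins C9 to C6, the calculation has a charge of -0.26 e on C6 at the transition state of the substituted carbon at unsubstituted carbon path beside a charge of -0.07 e on C2. On the path that joins C9 to C2, the optimised structure has a charge of -0.05 e on C2 at the transition state of the substituted carbon at substituted carbon path beside a charge of -0.27 e on C6.

Past the saddle points come the two ring products, which are isomers and can be set against each other directly. The reaction energy in electronic energy between the separate, relaxed molecules of the two sides at ωB97M-V/def2-TZVP//B3LYP-D3(BJ)/def2-SVP in the gas phase on the substituted carbon at substituted carbon path, -94.6 kcal/mol, is higher than that on the substituted carbon at unsubstituted carbon path, -96.7 kcal/mol. For the pair of barriers at the geometry's own level, the barrier in electronic energy above the separated molecules at B3LYP-D3(BJ)/def2-SVP in the gas phase on the substituted carbon at unsubstituted carbon path, 6.5 kcal/mol, and that on the substituted carbon at substituted carbon path, 5.8 kcal/mol, are about the same.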